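At the reactant end of the path stand two molecules, and the reaction as drawn is `C=[N:2][C:5](=C)C.C/[N:9]=[CH:3]/N>>C=[N:2][C@@H:3](N)[N:9](C)[C:5](=C)C`. One molecule has N2 carrying a methylene end through a double bond and tied by a single bond to C5. C5 in turn bears a methyl group and another methylene end, again through a double bond. In the other molecule N9 carries a methyl group and a double bond to C3, and C3 bears one hydrogen and an amino group. Which bonds must change to turn these two molecules into the one on the right of the arrow?

The connections on the right answer that. C3 now holds N2, N9 and the amino group, N9 now holds C5, and N2 has let go of C5. So C3-N2 forms, N9-C5 forms and C5-N2 breaks: two bonds form and one breaks. C3-N9 drops to a single bond. The methylene end on N2 keeps its double bond, and the unit of C5 with its methyl group and its methylene end has moved from N2 to N9. At the transition state N2, C3, N9 and C5 form a ring of four atoms.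

How do the three changing bonds stand in that ring, part of the way through the stretch? Energies and bond orders are needed for this. What follows is electronic energy at B3LYP-D3(BJ)/def2-SVP in the gas phase wherever nothing else is named, with each barrier counted from the complex of the two partners. As for the bonds, the bond orders are of Wiberg's kind, in the IAO basis. In the ring, the distances to read are those of C3-N2, N9-C5 and C5-N2, with the energy beside them. At 50% of the stretch of the path in which the bonds change the electronic energy at B3LYP-D3(BJ)/def2-SVP in the gas phase is 60.8 kcal/mol above the complex of the two partners, with C3-N2 at 1.55 Å (bond order 0.79), N9-C5 at 2.02 Å (0.31), C5-N2 at 1.50 Å (0.88).

Where does the transition state lie, and how high is it? The thing to look at now is the saddle point itself. The transition state comes at 60% of the stretch of the path in which the bonds change, and judged by how far the bond changes have come, the transition state is central. The saddle point carries a barrier in electronic energy above the complex of the two partners at B3LYP-D3(BJ)/def2-SVP in the gas phase that comes to 63.0 kcal/mol, and beside it stands a barrier in electronic energy above the complex of the two partners at ωB97M-V/def2-TZVP//B3LYP-D3(BJ)/def2-SVP in the gas phase that comes to 62.2 kcal/mol.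

Which bond has come further at the saddle point? Take the two new bonds: at the transition state, C3-N2 is further along than N9-C5. Then the bond that breaks: at the transition state, C5-N2 is less advanced than C3-N2, and at the transition state, C5-N2 is less advanced than N9-C5.

Do the bonds change together or one after the other? The path has a single stage. As for the sequence, along the path N9-C5 lags behind C3-N2, and along the path C5-N2 lags behind C3-N2. Each bond also has its own mark on the stretch: C3-N2 is half changed at 23% of the stretch of the path in which the bonds change, N9-C5 is half changed at 59% of that stretch, and C5-N2 is half changed at 74% of that stretch.

And how do the three bonds stand on the other side of the saddle point? The eye goes back to the same ring atoms and the same three distances. At 98% of the stretch of the path in which the bonds change the electronic energy at B3LYP-D3(BJ)/def2-SVP in the gas phase is 30.1 kcal/mol above the complex of the two partners, with C3-N2 at 1.44 Å (bond order 0.96), N9-C5 at 1.50 Å (0.96), C5-N2 at 2.06 Å (0.13). At 98% of that stretch the path is not yet at its end: the energy there lies 26.5 kcal/mol above the minimum at the product end of the path. The step has a 3.6 kcal/mol reaction energy in electronic energy between the minima at the two ends of the path at B3LYP-D3(BJ)/def2-SVP in the gas phase.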